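`C[Si](C)(C)O[C:7]1=[CH:3][C@@H:9](C)[S:1](=O)(=O)[CH2:5]1`

C9-S1 and C5-S1 are the bonds at stake in `C[Si](C)(C)O[C:7]1=[CH:3][C@@H:9](C)[S:1](=O)(=O)[CH2:5]1>>C[Si](C)(C)O[C:7](/[CH:3]=[CH:9]/C)=[CH2:5].O=[S:1]=O`. Both break, and S1 leaves with its two oxygens as sulfur dioxide, `O=S=O`. Along the carbon chain, C9-C3 and C7-C5 each rise to a double bond and C3-C7 drops to a single bond, which leaves the diene `[CH2:5]=[C:7](/[CH:3]=[CH:9]/C)O[Si](C)(C)C`. What has to be known, then? How far each carbon-sulfur bond has come at the transition state, and what the group on C7 has to do with that.

The pair differs in that one group. `C[C@@H:9]1[CH:3]=[C:7](O[Si](C)(C)C)[CH2:5][S:1]1(=O)=O` carries trimethylsiloxy on C7, and `CC(=O)O[C:7]1=[CH:3][C@H:9](C)[S:1](=O)(=O)[CH2:5]1` carries acetoxy there. C7 holds neither breaking bond. It is bonded to C5, an atom that loses its bond to S1, and to C3, which is bonded to C9. Does swapping the group alter the height of the barrier? Does it touch the bond at C5, the bond at C9, both, or neither?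

A height means little until its convention is fixed. The setting, unless another is named: electronic energy, ωB97M-V/def2-TZVP//B3LYP-D3(BJ)/def2-SVP, the gas phase, with a barrier measured from the reactant at its lowest located minimum. In the calculation, from the trimethylsiloxy member to the acetoxy member the barrier in electronic energy above the reactant at its lowest located minimum at ωB97M-V/def2-TZVP//B3LYP-D3(BJ)/def2-SVP in the gas phase goes up by 2.9 kcal/mol, from 29.4 kcal/mol to 32.3 kcal/mol.

That is one number for the whole step, and the bonds still have to be read one at a time. Bond orders are Wiberg bond orders in the IAO basis, at B3LYP-D3(BJ)/def2-SVP. C7 is bonded to C5, and the questioning starts there: how far has C5-S1 travelled at each transition state? The share of its change in bond order that C5-S1 has made at the transition state of the acetoxy member, 44%, is larger than that at the transition state of the trimethylsiloxy member, 34%. Then the other end of the sulfur: what share of its change has C9-S1 made? The share of its change in bond order that C9-S1 has made at the transition state of the trimethylsiloxy member, 60%, and that at the transition state of the acetoxy member, 62%, are about the same.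

A sceptic also wants the two bonds compared inside one molecule. At the transition state of the trimethylsiloxy member, C9-S1 is further along than C5-S1. And the pair of bonds as a whole, how far has it come in each member? The mean share of their change in bond order that the two breaking bonds have made at the transition state of the trimethylsiloxy member, 47%, is smaller than that at the transition state of the acetoxy member, 53%. How evenly do the two bonds change? The synchronicity at the transition state of the trimethylsiloxy member, 0.72, is smaller than that at the transition state of the acetoxy member, 0.83. Where on the path does the saddle point stand? The transition state is central in both members.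

Next, the far end of the path: where does the step finish, once the diene and sulfur dioxide have separated? The reaction energy in electronic energy between the separate, relaxed molecules of the two sides at ωB97M-V/def2-TZVP//B3LYP-D3(BJ)/def2-SVP in the gas phase for the trimethylsiloxy member, 16.6 kcal/mol, and that for the acetoxy member, 17.0 kcal/mol, are about the same.

One check remains: how much of the barrier difference hangs on the choice of level? The level that supplied the geometries has its own pair of barriers. The barrier in electronic energy above the reactant at its lowest located minimum at B3LYP-D3(BJ)/def2-SVP in the gas phase for the trimethylsiloxy member, 15.1 kcal/mol, is lower than that for the acetoxy member, 19.2 kcal/mol.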